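`C[CH:8]=[N+:6]=[N-:4].COC(=O)C[C:9]#[CH:5]`

The ring of reacting atoms at the saddle point has five members, C8, N6, N4, C5 and C9, and a sceptic wants to see at once where they come from: `C[CH:8]=[N+:6]=[N-:4].COC(=O)C[C:9]#[CH:5]>>COC(=O)C[C:9]1=[CH:5][N:4]=[N:6][C@@H:8]1C`.

As drawn, from left to right, this step is a 1,3-dipolar cycloaddition of a diazo compound to an alkyne.

Read the drawing atom by atom. C8 carries a methyl group and one hydrogen and is bonded to N6, and N6 is bonded to the terminal N4. C9 and C5 are the two ends of the triple bond, and C9 carries the methylene group that leads to the methyl ester. Two bonds form, C8-C9 and N4-C5, and they close a five-membered ring in the product. C8-N6 drops to a single bond, and C9-C5 is a double bond in the product. That much the structures give, and they give no energy.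

So what has to be known before any height can be taken seriously? The saddle point and the minima on both sides were optimised at B3LYP-D3(BJ)/def2-SVP, and each further level here is a single point on those structures. That leaves plain questions. How high is the barrier at the level of the optimisation? What do the two further levels give on the same structures? How far does each stand from the opening number?

The level is B3LYP-D3(BJ)/def2-SVP in the gas phase, the energies are given in electronic energy and a barrier is counted from the separated molecules, unless something else is named.

The optimised structures carry a 9.4 kcal/mol barrier at B3LYP-D3(BJ)/def2-SVP in the gas phase, in electronic energy, above the separated molecules. Now keep the structures and change the level: the first single point brings an 11.1 kcal/mol barrier at M06-2X/6-31G(d)//B3LYP-D3(BJ)/def2-SVP in the gas phase, in electronic energy, above the separated molecules. The remaining single point brings a 13.1 kcal/mol barrier at ωB97M-V/def2-TZVP//B3LYP-D3(BJ)/def2-SVP in the gas phase, in electronic energy, above the separated molecules.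

Now the other end of the path: what energy separates the two sides of the drawing? The opening answer is a -59.0 kcal/mol reaction energy at B3LYP-D3(BJ)/def2-SVP in the gas phase, in electronic energy, between the separate, relaxed molecules of the two sides. From the first single point comes a -64.3 kcal/mol reaction energy at M06-2X/6-31G(d)//B3LYP-D3(BJ)/def2-SVP in the gas phase, in electronic energy, between the separate, relaxed molecules of the two sides. The second single point returns a -60.9 kcal/mol reaction energy at ωB97M-V/def2-TZVP//B3LYP-D3(BJ)/def2-SVP in the gas phase, in electronic energy, between the separate, relaxed molecules of the two sides.

What remains is the distance of each single-point barrier from the barrier of the optimisation, asked one level at a time. For the first of them, in electronic energy in the gas phase, the change from B3LYP-D3(BJ)/def2-SVP to M06-2X/6-31G(d)//B3LYP-D3(BJ)/def2-SVP raises the barrier, counted from the separated molecules, by 1.7 kcal/mol. For the second, in electronic energy in the gas phase, the change from B3LYP-D3(BJ)/def2-SVP to ωB97M-V/def2-TZVP//B3LYP-D3(BJ)/def2-SVP raises the barrier, counted from the separated molecules, by 3.7 kcal/mol.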